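Which groups sit on the reacting atoms can be read off the step as drawn: `COC(=O)c1ccc(-[c:3]2[n:2][s:8][c:9](=O)[o:5]2)o1>>COC(=O)c1ccc([C:3]#[N+:2][S-:8])o1.O=[C:9]=[O:5]`. As drawn, from left to right, this step is a loss of carbon dioxide from a 1,3,4-oxathiazol-2-one to a nitrile sulfide.

The reactant is one neutral molecule, made of two rings joined by a single bond. One is a furan ring. Of the two carbons beside its ring oxygen, one bears a methyl ester group and the other is bonded to C3. The second ring has five members: C3, N2, S8, C9 and O5. Within that ring, the furan is the one substituent on C3, N2 and S8 carry no substituent, and C9 carries an exocyclic carbonyl oxygen. O5 bridges C3 and C9, and S8 bridges N2 and C9.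

The product side holds two molecules. One is the nitrile sulfide `COC(=O)c1ccc([C:3]#[N+:2][S-:8])o1`, in which the furan ring bears the chain C3, N2, S8. C3-N2 is a triple bond there, N2 has a formal positive charge and S8 a formal negative charge. The other is carbon dioxide, `O=[C:9]=[O:5]`, in which C9 is doubly bonded to O5 and to the oxygen that was the carbonyl oxygen of the ring.

Two bonds break: C3-O5 and S8-C9. No bond forms between atoms that were unbonded in the reactant. C9-O5 rises to a double bond. On the product side, C3 has two neighbours, the furan carbon and N2, S8 has N2 alone, and O5 has C9 alone.

Each reaction energy is taken between the separate, relaxed molecules of the two sides; electronic energies in the gas phase are used throughout; both levels are run on one set of geometries, from B3LYP-D3(BJ)/def2-SVP. This step's reaction energy reads 13.0 kcal/mol at B3LYP-D3(BJ)/def2-SVP and 22.0 kcal/mol at ωB97M-V/def2-TZVP; that is a shift of +9.0 kcal/mol. In this class, with 261 steps counted, the median shift is +7.5 kcal/mol, with eight of ten between +6.1 kcal/mol and +9.0 kcal/mol; among those counted, this step lies at the upper end of that span. Given a further step of the class, the reaction energy at ωB97M-V/def2-TZVP is estimated as the one at B3LYP-D3(BJ)/def2-SVP plus 7.5 kcal/mol, usually to within 1.5 kcal/mol (how far that span reaches from its median); it is the shift's spread that the margin measures: how near either level comes to the true value is another matter. On this step: 13.0 kcal/mol plus 7.5 kcal/mol gives 20.5 kcal/mol, where ωB97M-V/def2-TZVP gives 22.0 kcal/mol, a gap of 1.5 kcal/mol, inside the margin.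

How often such an estimate holds was counted on some computed cases of the class; for further cases it may hold less often.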